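On the board we have `C[c:6]1o[c:2](C)[cH:8][cH:3]1.O=C(C(F)(F)F)[CH:7]=[CH2:5]>>C[C@:6]12O[C@:2](C)([CH:8]=[CH:3]1)[C@@H:7](C(=O)C(F)(F)F)[CH2:5]2`, and we begin with the groups on the reacting atoms. C2 and C6 each carry a methyl group and are joined through the ring oxygen, while C8 and C3 each carry a hydrogen. On the other partner, C7 carries the trifluoroacetyl group and C5 is a methylene end. Two bonds form, C6-C5 and C2-C7. C3-C8 rises to a double bond, while C6-C3, C8-C2 and C5-C7 each drop to a single bond.

As drawn, from left to right, this step is a Diels-Alder reaction.

The forecaster reasoned that the trifluoromethyl ketone would pull electron density from the alkene. It thought the two methyl groups would raise the donor ability of the ring. The barrier should be lower than for an unactivated pair, but the forecaster argued that giving up the ring's electronic stabilisation would cost something. The forecaster reasoned that two new carbon-carbon bonds should pay for two lost pi bonds. It expected the lost ring stabilisation and the bridged frame to eat into that gain.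

Now we want energies. The level is ωB97M-V/def2-TZVP//B3LYP-D3(BJ)/def2-SVP in the gas phase and the energies are given in electronic energy, unless something else is named; a barrier is counted from the separated molecules. The transition state we are looking at is exo, with the trifluoroacetyl carbonyl group s-cis to the C5-C7 double bond. The calculation gives an 11.4 kcal/mol barrier in electronic energy above the separated molecules at ωB97M-V/def2-TZVP//B3LYP-D3(BJ)/def2-SVP in the gas phase. The blind forecast of 14.0 kcal/mol for the barrier in electronic energy above the separated molecules at ωB97M-V/def2-TZVP//B3LYP-D3(BJ)/def2-SVP in the gas phase was 2.6 kcal/mol too high.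

We go through the kinds of energy in turn. Zero-point energy comes next, with a 13.1 kcal/mol barrier in electronic energy with zero-point energy above the separated molecules at ωB97M-V/def2-TZVP//B3LYP-D3(BJ)/def2-SVP in the gas phase. For enthalpy we write a 12.2 kcal/mol barrier in enthalpy above the separated molecules at ωB97M-V/def2-TZVP//B3LYP-D3(BJ)/def2-SVP in the gas phase. Going from electronic energy to enthalpy at B3LYP-D3(BJ)/def2-SVP in the gas phase moves the barrier, counted from the separated molecules, by 0.8 kcal/mol, which counts as about the same. Free energy brings a 26.9 kcal/mol barrier in free energy (harmonic, 1 atm) above the separated molecules at ωB97M-V/def2-TZVP//B3LYP-D3(BJ)/def2-SVP in the gas phase. Going from electronic energy to free energy (harmonic, 1 atm) at B3LYP-D3(BJ)/def2-SVP in the gas phase raises the barrier, counted from the separated molecules, by 15.5 kcal/mol. With the low modes after Grimme we have a 27.4 kcal/mol barrier in free energy (low modes after Grimme, 1 atm) above the separated molecules at ωB97M-V/def2-TZVP//B3LYP-D3(BJ)/def2-SVP in the gas phase.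

The standard state is the reference concentration or pressure at which each species in a free energy is counted, and for dissolved species that is a fixed molarity rather than a fixed gas pressure. We write down a 25.0 kcal/mol barrier in free energy (harmonic, 1 M) above the separated molecules at ωB97M-V/def2-TZVP//B3LYP-D3(BJ)/def2-SVP in the gas phase. Beside it goes a 25.5 kcal/mol barrier in free energy (low modes after Grimme, 1 M) above the separated molecules at ωB97M-V/def2-TZVP//B3LYP-D3(BJ)/def2-SVP in the gas phase.

Where does the step lead? We have a -0.9 kcal/mol reaction energy in electronic energy between the minima at the two ends of the path at B3LYP-D3(BJ)/def2-SVP in the gas phase. We find a -8.7 kcal/mol reaction energy in electronic energy between the minima at the two ends of the path at ωB97M-V/def2-TZVP//B3LYP-D3(BJ)/def2-SVP in the gas phase. The calculation also holds a -14.6 kcal/mol reaction energy in electronic energy between the separate, relaxed molecules of the two sides at ωB97M-V/def2-TZVP//B3LYP-D3(BJ)/def2-SVP in the gas phase. The blind forecast of -14.0 kcal/mol for the reaction energy in electronic energy between the separate, relaxed molecules of the two sides at ωB97M-V/def2-TZVP//B3LYP-D3(BJ)/def2-SVP in the gas phase was 0.6 kcal/mol too high, which counts as a hit.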